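Start with what our forecaster could see, and what it could not. It had the structures, the bonds that change, the level, the medium and the question, and it had no number from the calculation. You get the same view: `COC(=O)[N-:5][N+:7](C)=[CH2:9].c1coc(C[C:1]#[CH:2])n1>>COC(=O)[N:5]1[N:7](C)[CH2:9][CH:2]=[C:1]1Cc1ncco1`.

The step drawn here, read from left to right, is a 1,3-dipolar cycloaddition of an azomethine imine to an alkyne.

Partner A is `[CH2:9]=[N+:7](C)[N-:5]C(=O)OC`, which bears N5, N7 and C9, and partner B is `[CH:2]#[C:1]Cc1ncco1`, which bears C1 and C2.

Read the structures as you would with a pencil in your hand. In partner A, N5 carries the formal negative charge and a methyl carbamate group. N7 carries the formal positive charge and a methyl group, and C9 is a methylene end joined to N7 by a double bond. Partner B is a terminal alkyne: C2 holds the hydrogen, and C1 carries a methylene arm that leads to an oxazole ring. Which bonds form? C9-C2 and N5-C1 form. C9-N7 drops to a single bond, and C2-C1 is drawn triple on the left and double on the right. The product holds a new five-membered ring. Its ring atoms are N5, N7, C9, C2 and C1, while the carbamate stays on N5 and the arm stays on C1.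

Now take the forecaster's questions one at a time: the barrier, the two lengths, the look of the transition state. What about the barrier? The forecaster reasoned that the alkyne was unactivated and that the acyl group on N5 stabilised the dipole. It expected a moderate orbital match and a barrier to suit.

And the two new bonds? The forecaster reasoned that C9 was electrophilic beside the cationic nitrogen and that C2 was the more accessible alkyne carbon. So C9-C2 should be the shorter contact at the transition state. The forecaster argued that N5 was a softer nucleophile with its charge spread into the carbamate and that C1 was shielded by its arm. So N5-C1 should be the longer contact.

How should the transition state look? The forecaster assumed that the triple bond would be only modestly perturbed and that both new bonds would stay long. It concluded that the transition state should be central.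

Now we open the calculation and take the same questions in turn, after one look at the path and the orbitals. The path runs in one stage. Which orbital pair lies closest? Partner A carries the HOMO of partner A at -6.1 eV at B3LYP-D3(BJ)/def2-SVP and the LUMO of partner A at -1.7 eV at B3LYP-D3(BJ)/def2-SVP. Partner B carries the HOMO of partner B at -6.8 eV at B3LYP-D3(BJ)/def2-SVP and the LUMO of partner B at -0.3 eV at B3LYP-D3(BJ)/def2-SVP. The gap from the HOMO of partner B to the LUMO of partner A at B3LYP-D3(BJ)/def2-SVP, 5.1 eV, is smaller than the gap from the HOMO of partner A to the LUMO of partner B at B3LYP-D3(BJ)/def2-SVP, 5.8 eV.

How high is the climb? The level is ωB97M-V/def2-TZVP//B3LYP-D3(BJ)/def2-SVP in the gas phase, the energies are given in electronic energy and a barrier is counted from the complex of the two partners, unless something else is named. The calculation gives a barrier of 11.4 kcal/mol at ωB97M-V/def2-TZVP//B3LYP-D3(BJ)/def2-SVP in the gas phase, in electronic energy, above the complex of the two partners. The blind forecast of 19.0 kcal/mol for the barrier in electronic energy above the complex of the two partners at ωB97M-V/def2-TZVP//B3LYP-D3(BJ)/def2-SVP in the gas phase turned out 7.6 kcal/mol too high. And the step as a whole? It comes out with a reaction energy of -63.2 kcal/mol at ωB97M-V/def2-TZVP//B3LYP-D3(BJ)/def2-SVP in the gas phase, in electronic energy, between the minima at the two ends of the path.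

Where do the reacting atoms stand at the saddle point? The optimised structure has a C9-C2 distance of 2.24 Å at the transition state. The forecast of 2.15 Å for C9-C2 turned out 0.09 Å too short, which counts as a hit. Across the ring, you find an N5-C1 distance of 2.34 Å. The forecast of 2.40 Å for N5-C1 turned out 0.06 Å too long, which counts as a hit. Set those beside the closed ring, which has a C9-C2 distance of 1.51 Å at the product end of the path and an N5-C1 distance of 1.42 Å.

What do the electrons say? By bond order is meant the Wiberg bond order in the IAO basis, by charge the IAO charge, at B3LYP-D3(BJ)/def2-SVP. The forming bonds show a C9-C2 bond order of 0.30 at the transition state and an N5-C1 bond order of 0.22. The multiple bonds of the two partners show a C9-N7 bond order of 1.44 and a C2-C1 bond order of 2.56. How far has each new bond come? C9-C2 has covered 29% of the way to its product bond order, and N5-C1 has covered 20% of the way to its product bond order. The two forming bonds have made 25% of their change in bond order on average. The blind forecast that the transition state would be central does not hold: the saddle point is early.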